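In the transition state of `C1[N:5]=[CH:6][CH:4]=[C:3]=[N:9][CH2:8]1>>C1[N:5](/[CH:6]=[CH:4]\[C:3]#[N:9])[CH2:8]1`, the reacting atoms C8, N5, C6, C4, C3 and N9 form a ring of six atoms. The reactant as drawn is a seven-membered ring: C8 is bonded to N9 and to an unlabelled ring carbon, and that unlabelled carbon is bonded to N5. N5 carries a double bond to C6, C6 a single bond to C4, and C4, C3 and N9 are joined by two consecutive double bonds. The product as drawn, `[N:9]#[C:3]/[CH:4]=[CH:6]\[N:5]1C[CH2:8]1`, holds a three-membered ring of N5, C8 and the unlabelled carbon, and N5 bears an open chain that runs through C6 and C4 to the cyano group of C3 and N9. One bond forms and one breaks: C8-N5 is the new bond, and C8-N9 is lost. The other four bonds stay in place and change their order: C3-N9 rises to a triple bond, C4-C3 drops to a single bond, C6-C4 rises to a double bond and N5-C6 drops to a single bond. C8 thereby changes partner, from N9 to N5, and keeps its bond to the unlabelled ring carbon.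

For every figure that comes next, the level is B3LYP-D3(BJ)/def2-SVP in the gas phase and the energies are given in electronic energy, unless something else is named; a barrier is counted from the minimum at the reactant end of the path. Throughout, bond orders are Wiberg bond orders in the IAO basis. On the path from the reactant end, C8 is the atom to look at, with its contacts to N5 and N9: 25% into the stretch of the path in which the bonds change, the electronic energy at B3LYP-D3(BJ)/def2-SVP in the gas phase stands at 54.6 kcal/mol above the minimum at the reactant end of the path; C8-N5 is 2.22 Å long (bond order 0.23), C8-N9 is 1.95 Å long (0.56). Where does the transition state lie? The transition state lies at 29% of the stretch of the path in which the bonds change. How far have the bond changes come there? Judged by how far the bond changes have come, the transition state is early. How high is the saddle point? The calculation gives a barrier of 54.8 kcal/mol in electronic energy above the minimum at the reactant end of the path at B3LYP-D3(BJ)/def2-SVP in the gas phase. Beside it stands a barrier of 58.2 kcal/mol in electronic energy above the minimum at the reactant end of the path at ωB97M-V/def2-TZVP//B3LYP-D3(BJ)/def2-SVP in the gas phase. The path has a single stage.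

At a second point, the atoms to look at are again N5 and N9, on either side of C8: 76% into the stretch of the path in which the bonds change, the electronic energy at B3LYP-D3(BJ)/def2-SVP in the gas phase stands at 28.0 kcal/mol above the minimum at the reactant end of the path; C8-N5 is 1.83 Å long (bond order 0.78), C8-N9 is 2.38 Å long (0.07). The point at 76% of that stretch is not the path's end: its energy stands 42.7 kcal/mol above the minimum at the product end of the path. For the step as a whole, the calculation finds a reaction energy in electronic energy between the minima at the two ends of the path at B3LYP-D3(BJ)/def2-SVP in the gas phase that comes to -14.7 kcal/mol.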